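Let me begin with what the forecaster could see. It had the structures, the bonds that change, the level and the medium. It had no number of the calculation. I start from the same drawing: `CO[C:3](=[CH2:7])/[CH:5]=[C:2](/[Si](C)(C)C)[CH3:6]>>CO/[C:3]([CH3:7])=[CH:5]/[C:2]([Si](C)(C)C)=[CH2:6]`.

The step drawn here, read from left to right, is a [1,5]-sigmatropic hydrogen shift.

I read the atoms one at a time. The reactant has a chain of five carbons, C6, C2, C5, C3 and C7. C6 is a methyl carbon, and it carries H6. C2 carries the trimethylsilyl group. C5 carries one hydrogen of its own. C3 carries the methoxy group. C7 is a methylene end. The two double bonds of the reactant are C2-C5 and C3-C7.

Now I compare the two sides. H6 leaves C6 and lands on C7, so the H6-C6 bond breaks and the H6-C7 bond forms. The rest of the chain answers to that. C6-C2 rises to a double bond. C2-C5 drops to a single bond. C5-C3 rises to a double bond. C3-C7 drops to a single bond. C6 ends as a methylene end, and C7 ends as a methyl carbon. I commit to that reading of the drawing.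

Next comes the forecaster's reasoning. The forecaster pictured H6 bridging C6 and C7 in a cyclic transition state. The forecaster assumed that the lowest reactant minimum would be the s-trans rotamer. It reasoned that part of the barrier would be the cost of reaching the s-cis shape about C5-C3. The forecaster judged that the methoxy group on C3 would lower the barrier a little. It reasoned that the silyl group would be a mild donor as well. The forecaster concluded that these effects and the rotamer cost would together fix its estimate of the barrier. For the shape of the saddle point, it expected reactant and product to be close in energy. The forecaster argued that the transition state should then be central. It expected the two partial bonds to H6 to be of similar length, with the breaking one marginally shorter.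

I turn to the energies. Here the level is PBE0-D3(BJ)/def2-TZVP//B3LYP-D3(BJ)/def2-SVP in the gas phase, energies are told in electronic energy and a barrier is measured from the reactant at its lowest located minimum, save where something else is named.

I take the two ends of the step. The calculation gives a -0.4 kcal/mol reaction energy at PBE0-D3(BJ)/def2-TZVP//B3LYP-D3(BJ)/def2-SVP in the gas phase, in electronic energy, between the reactant and the product, each at its lowest located minimum.

Does a continuum medium move the climb? Going from the gas phase to the SMD (solvation model based on density) continuum model of acetonitrile at B3LYP-D3(BJ)/def2-SVP, in electronic energy, moves the barrier, counted from the reactant at its lowest located minimum, by 0.4 kcal/mol: the two values count as about the same. Going from the gas phase to the SMD (solvation model based on density) continuum model of toluene at B3LYP-D3(BJ)/def2-SVP, in electronic energy, moves the barrier, counted from the reactant at its lowest located minimum, by 0.3 kcal/mol: the two values count as about the same.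

Now the height itself. Level after level on the same structures (the saddle point and the minima on both sides, from B3LYP-D3(BJ)/def2-SVP), the barrier in electronic energy above the reactant at its lowest located minimum in the gas phase reads 34.8 kcal/mol at B3LYP-D3(BJ)/def2-SVP, 35.8 kcal/mol at B3LYP-D3(BJ)/def2-TZVP, 38.3 kcal/mol at M06-2X/6-311+G(d,p), 37.5 kcal/mol at ωB97X-D/6-311+G(d,p) and 33.5 kcal/mol at PBE0-D3(BJ)/def2-TZVP. The blind forecast of 34.0 kcal/mol for the barrier in electronic energy above the reactant at its lowest located minimum at PBE0-D3(BJ)/def2-TZVP//B3LYP-D3(BJ)/def2-SVP in the gas phase turned out 0.5 kcal/mol too high, which counts as a hit.

I go to the saddle point. The optimised structure has a single imaginary frequency of 1631i cm-1. In that motion, of the stretching of the two forming and breaking bonds in the imaginary mode, H6-C7 makes up 49%. Likewise, of the stretching of the two forming and breaking bonds in the imaginary mode, H6-C6 makes up 51%.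

I take the forming bond. The saddle point places H6-C7 at 1.45 Å at the transition state. The forecast of 1.43 Å for H6-C7 turned out 0.02 Å too short, which counts as a hit.

I take the breaking bond. The path starts with H6-C6 at 1.10 Å at the reactant end of the path. The saddle point places H6-C6 at 1.42 Å at the transition state. The forecast of 1.41 Å for H6-C6 turned out 0.01 Å too short, which counts as a hit.

Now I need a measure of bonding. By bond order is meant the Wiberg bond order in the IAO basis, by charge the IAO charge, at B3LYP-D3(BJ)/def2-SVP. The two bonds to H6 show an H6-C7 bond order of 0.45 at the transition state and an H6-C6 bond order of 0.47. One end of the carbon chain has a C6-C2 bond order of 1.35 and a C2-C5 bond order of 1.46. The other end has a C5-C3 bond order of 1.36 and a C3-C7 bond order of 1.33.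

What about the charges? The migrating atom carries 0.14 e on H6 at the reactant end of the path and 0.15 e on H6 at the transition state. The carbon it leaves carries -0.39 e on C6 at the reactant end of the path and -0.37 e on C6 at the transition state. The carbon it reaches carries -0.35 e on C7 at the reactant end of the path and -0.38 e on C7 at the transition state.

How far have the two bonds come? H6-C7 stands at 47% of its change in bond order. H6-C6 stands at 50% of its change in bond order. The two forming and breaking bonds have made 49% of their change in bond order on average. The calculation also has a synchronicity of 0.97 at the transition state. H6-C6 and H6-C7 are about equally far along at the transition state. Along the path the bonds change in one stage. On the position of the saddle point, the blind forecast that the transition state would be central holds: the saddle point is central.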